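`C[N-:8][N+:2]#[C:4]c1cccc(F)c1.C1C[C:7](=[O:5])C1`

The ring in which the bonds change holds five atoms: N8, N2 and C4 of one partner, O5 and C7 of the other. The reaction as drawn is `C[N-:8][N+:2]#[C:4]c1cccc(F)c1.C1C[C:7](=[O:5])C1>>C[N:8]1[N:2]=[C:4](c2cccc(F)c2)[O:5][C:7]12CCC2`. As drawn, from left to right, this step is a 1,3-dipolar cycloaddition of a nitrile imine to a carbonyl group.

The partner `C[N-:8][N+:2]#[C:4]c1cccc(F)c1` carries a methyl group on N8, and N8 bears a formal negative charge. N8 is bonded to N2, which bears a formal positive charge, and N2 is joined to C4 by a triple bond. C4 holds a benzene ring with a fluorine atom in the meta position. The other partner, `C1C[C:7](=[O:5])C1`, is cyclobutanone: C7 belongs to a four-membered carbon ring and is joined to O5 by a double bond. C4 and N8 are the two ends of a three-atom chain, and C7 and O5 are the two ends of the carbonyl group, so each end of the chain can meet one end of the carbonyl group.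

In `C[N:8]1[N:2]=[C:4](c2cccc(F)c2)[O:5][C:7]12CCC2` the new bonds C4-O5 and N8-C7 are in place, and the five atoms form one ring. This structure bears no formal charge. C7 is now a spiro centre with four neighbours: O5, N8 and two carbon atoms of the four-membered ring. C4 has three neighbours: N2, O5 and a carbon atom of the benzene ring. C4-N2 is drawn as a double bond in this structure, and O5-C7 as a single bond. The benzene ring, its fluorine atom and the methyl group are drawn alike on both sides.

Two conventions apply along the path. Unless something else is named, an energy here is an electronic energy at B3LYP-D3(BJ)/def2-SVP in the gas phase and a barrier is counted from the complex of the two partners. The bond orders are of Wiberg's kind, in the IAO basis and the charges are IAO charges.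

The atoms to look at are C4 and O5, and N8 and C7: the point at 4% of the stretch of the path in which the bonds change has an electronic energy at B3LYP-D3(BJ)/def2-SVP in the gas phase of 6.6 kcal/mol above the complex of the two partners, with 2.50 Å for C4-O5 (bond order 0.04), 2.54 Å for N8-C7 (0.08). Where does the transition state lie? The transition state is reached at 43% of the stretch of the path in which the bonds change. The four atoms C4, O5, N8 and C7 are again the ones to look at: the point at 43% of the stretch of the path in which the bonds change has an electronic energy at B3LYP-D3(BJ)/def2-SVP in the gas phase of 12.6 kcal/mol above the complex of the two partners, with 2.10 Å for C4-O5 (bond order 0.24), 2.16 Å for N8-C7 (0.32). The path goes on beyond the point at 43% of that stretch: the energy there is still 54.2 kcal/mol above the minimum at the product end of the path. The calculation gives a reaction energy of -41.6 kcal/mol at B3LYP-D3(BJ)/def2-SVP in the gas phase, in electronic energy, between the minima at the two ends of the path.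

How high is the climb to the transition state? Its height comes out as a barrier of 12.6 kcal/mol at B3LYP-D3(BJ)/def2-SVP in the gas phase, in electronic energy, above the complex of the two partners. Beside it stands a barrier of 12.9 kcal/mol at ωB97M-V/def2-TZVP//B3LYP-D3(BJ)/def2-SVP in the gas phase, in electronic energy, above the complex of the two partners.

How far have C4-O5 and N8-C7 come at the transition state, taken as a pair? The two forming bonds have made 27% of their change in bond order at the transition state, on average: by that measure (under 40% early, over 60% late) it is early; where it lies on the way, in per cent of the stretch, is another measure. The path has a single stage.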